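`[CH2:6]1[CH2:5][CH2:2][C@H:1]([N:3](C([C@@H]2[C@@H]([C@@H]2c2ccccc2)c2ccccc2)=O)C)[C@@H:8]([N:7]2CCCC2)[CH2:4]1`

A: Beside the ring sit two nitrogens: N3 on C1, an amide nitrogen bearing a methyl group and a carbonyl that leads to a diphenylcyclopropane, and N7 on C8, the nitrogen of a pyrrolidine. Here is the molecule: `[CH2:6]1[CH2:5][CH2:2][C@H:1]([N:3](C([C@@H]2[C@@H]([C@@H]2c2ccccc2)c2ccccc2)=O)C)[C@@H:8]([N:7]2CCCC2)[CH2:4]1`

B: What does the ring C1-C2-C5-C6-C4-C8 do?

A: The motion is a cyclohexane ring moving out of its chair.

B: How do the two nitrogens stand at the outset?

A: N3 on C1 is equatorial and N7 on C8 is equatorial in the starting chair. From the chair the ring goes over to a boat-like form.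

B: Behind both energies and geometries stands a neural network potential named OrbMol v2.

A: The forecast came first, from the drawing and the motion alone.

B: The forecaster began from the unsubstituted ring and held that torsional strain and eclipsing set both the climb and the end state, with substituents only modifying them. The trans pair on C1 and C8 placed N3 and N7 gauche, and the amide and the pyrrolidine already pressed together in the chair, which lifted that reference a little. Leaving the chair meant flattening part of the ring, yet the forecaster reasoned that the flattening could happen around C5-C6, leaving the crowded C1-C8 bond staggered, and so allowed only a little extra barrier. In the boat-like form the pair could sit pseudo-equatorially at an adjusted dihedral angle, easing part of the gauche repulsion and offsetting the new flagpole contacts. The diphenylcyclopropane was taken to ride along, while the amide plane and the pyrrolidine rotated to adapt. The forecast was therefore a barrier near that of the parent ring and an end state near or just under the parent's.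

A: Energies are gas-phase electronic energy, measured from the starting form.

B: The computation yields a climb of 11.0 kcal/mol to the saddle point.

A: The barrier belongs to one starting conformer.

B: For the barrier the guess, 11.0 kcal/mol, equals what was computed.

A: What does the ring look like along the path?

B: The total pucker of the ring reads 0.61 Å in the transition structure, against 0.59 Å in the chair and 0.78 Å in the boat-like form.

A: The potential imitates ωB97M-V/def2-TZVPD.

B: What of the end of the step?

A: The step ends 6.7 kcal/mol above its start. That leaves 4.3 kcal/mol for the reverse step.

B: For end minus start the guess stood at 5.5 kcal/mol, 1.2 kcal/mol too low.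

A: Other ways out of this chair, and the other chair, were not computed.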